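`CC(=O)[C@@H:8]1[CH:7]=[CH:6][CH2:9][O:3][S@:2]1=O`

An acetyl group sits on C8, a doubly bonded oxygen sits on S2, and a methylene at C9 is joined to the ring oxygen O3: `CC(=O)[C@@H:8]1[CH:7]=[CH:6][CH2:9][O:3][S@:2]1=O>>CC(=O)/[CH:8]=[CH:7]/[CH:6]=[CH2:9].O=[S:2]=[O:3]`. As drawn, from left to right, this step is a retro-hetero-Diels-Alder loss of sulfur dioxide from a sultine to a diene.

The left side is a single molecule, the sultine, with a ring of six atoms that runs C8, C7, C6, C9, O3, S2 and closes back on C8. Besides the acetyl group, C8 carries one hydrogen and is joined to S2 and C7. C7 and C6 share the one carbon-carbon double bond of the ring, and each has one hydrogen. The drawing fixes the configuration at C8 and at S2. The right side has two molecules. The diene is an open chain of four carbons, C8, C7, C6, C9, with the acetyl group at one end and a methylene end at C9; the acetyl group and C6 stand trans across C8-C7. The other product is sulfur dioxide, in which S2 holds O3 and its own oxygen. Two bonds break: C8-S2 and C9-O3. C8-C7 rises to a double bond, C6-C9 rises to a double bond, C7-C6 drops to a single bond, and O3-S2 rises to a double bond.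

Both levels are run on one set of geometries, from B3LYP-D3(BJ)/def2-SVP; each reaction energy is taken between the separate, relaxed molecules of the two sides; the comparison is of electronic energies in the gas phase. At B3LYP-D3(BJ)/def2-SVP this step's reaction energy is 10.0 kcal/mol; at ωB97M-V/def2-TZVP it is 4.1 kcal/mol; the shift is -5.9 kcal/mol. Among the 326 steps counted for this class, the median shift is -5.8 kcal/mol, with eight of ten between -6.9 kcal/mol and -4.1 kcal/mol; this step is among those counted and lies inside that span. Given a further step of the class, the class's rule gives that step's reaction energy at ωB97M-V/def2-TZVP as the one at B3LYP-D3(BJ)/def2-SVP less 5.8 kcal/mol; 1.7 kcal/mol is the margin, that span's farthest reach from its median; that margin is on the change of level alone. Applied to this step, the rule turns 10.0 kcal/mol into 4.2 kcal/mol (less 5.8 kcal/mol), against 4.1 kcal/mol at ωB97M-V/def2-TZVP, 0.1 kcal/mol away, inside the margin.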